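Start with what the drawing settles: `N#Cc1cccc(-[c:2]2[n:9][n:5][cH:6][n:7][n:4]2)c1.[CH:11]#[CH:1]>>N#Cc1cccc([C@@:2]23[N:9]=[N:5][C@@H:6]([N:7]=[N:4]2)[CH:1]=[CH:11]3)c1`. C2 carries the aryl ring with its cyano group in the meta position, and C6 carries a hydrogen. Ring nitrogens flank both carbons: N4 and N9 stand beside C2, N5 and N7 beside C6. Each carbon of acetylene, C1 and C11, carries a hydrogen. Two bonds form, C2-C11 and C6-C1, and N4-N7 and N9-N5 rise to double bonds, while C1-C11 drops from a triple to a double bond and the four ring C-N bonds end as single bonds. As drawn, from left to right, this step is a Diels-Alder reaction of an azine with an alkyne.

What can the structures alone promise? The forecaster reasoned that the four ring nitrogens and the cyano group would lower the accepting orbital of the ring. It expected acetylene to be a sluggish partner with no donor group. The forecaster concluded that the barrier would lie above those of donor-bearing partners. The forecaster reasoned that trading two pi bonds for two sigma bonds would outweigh the cost to the ring. It expected a step clearly downhill.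

Those are expectations, and a barrier needs a definition before it means anything. Throughout, energies are given in electronic energy at ωB97M-V/def2-TZVP//B3LYP-D3(BJ)/def2-SVP in the gas phase and a barrier is counted from the separated molecules, unless something else is named.

How high is the bare saddle point? The calculation places it at a 17.1 kcal/mol barrier at ωB97M-V/def2-TZVP//B3LYP-D3(BJ)/def2-SVP in the gas phase, in electronic energy, above the separated molecules. The blind forecast of 23.0 kcal/mol for the barrier in electronic energy above the separated molecules at ωB97M-V/def2-TZVP//B3LYP-D3(BJ)/def2-SVP in the gas phase was 5.9 kcal/mol too high.

What does zero-point energy do to that figure? With that correction comes an 18.1 kcal/mol barrier at ωB97M-V/def2-TZVP//B3LYP-D3(BJ)/def2-SVP in the gas phase, in electronic energy with zero-point energy, above the separated molecules. And enthalpy? Here the count comes to a 17.1 kcal/mol barrier at ωB97M-V/def2-TZVP//B3LYP-D3(BJ)/def2-SVP in the gas phase, in enthalpy, above the separated molecules. What of free energy? It brings a 28.8 kcal/mol barrier at ωB97M-V/def2-TZVP//B3LYP-D3(BJ)/def2-SVP in the gas phase, in free energy (harmonic, 1 atm), above the separated molecules. And the low modes? Their treatment gives a 29.0 kcal/mol barrier at ωB97M-V/def2-TZVP//B3LYP-D3(BJ)/def2-SVP in the gas phase, in free energy (low modes after Grimme, 1 atm), above the separated molecules.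

Which standard state is meant, though? For dissolved molecules the standard state of a free energy is a concentration of unit molarity, in place of a fixed gas pressure. On that footing the harmonic figure is a 26.9 kcal/mol barrier at ωB97M-V/def2-TZVP//B3LYP-D3(BJ)/def2-SVP in the gas phase, in free energy (harmonic, 1 M), above the separated molecules. The low-mode treatment on that footing gives a 27.1 kcal/mol barrier at ωB97M-V/def2-TZVP//B3LYP-D3(BJ)/def2-SVP in the gas phase, in free energy (low modes after Grimme, 1 M), above the separated molecules.

Now the zero itself. A second starting point stands at the reactant end of the path: the complex of the two partners. From there the calculation reports a 20.9 kcal/mol barrier at ωB97M-V/def2-TZVP//B3LYP-D3(BJ)/def2-SVP in the gas phase, in electronic energy, above the complex of the two partners. Its free-energy counterpart is a 25.1 kcal/mol barrier at ωB97M-V/def2-TZVP//B3LYP-D3(BJ)/def2-SVP in the gas phase, in free energy (harmonic, 1 atm), above the complex of the two partners. How far apart do the two zeros lie? Counted from the complex of the two partners the barrier in electronic energy at B3LYP-D3(BJ)/def2-SVP in the gas phase is 4.9 kcal/mol higher than counted from the separated molecules. One caution: in a basis of this size each partner borrows the other's basis functions once the two are close, which lowers the complex and the transition state by a few kcal/mol against the separated molecules (basis-set superposition).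

Where does the step lead? The path closes with a -34.8 kcal/mol reaction energy at ωB97M-V/def2-TZVP//B3LYP-D3(BJ)/def2-SVP in the gas phase, in electronic energy, between the minima at the two ends of the path. It also carries a -32.9 kcal/mol reaction energy at B3LYP-D3(BJ)/def2-SVP in the gas phase, in electronic energy, between the minima at the two ends of the path. The calculation adds a -38.6 kcal/mol reaction energy at ωB97M-V/def2-TZVP//B3LYP-D3(BJ)/def2-SVP in the gas phase, in electronic energy, between the separate, relaxed molecules of the two sides. The blind forecast of -28.0 kcal/mol for the reaction energy in electronic energy between the separate, relaxed molecules of the two sides at ωB97M-V/def2-TZVP//B3LYP-D3(BJ)/def2-SVP in the gas phase was 10.6 kcal/mol too high.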